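What can be said about the barrier of this reaction before anything is computed for the molecule itself? The drawings come first. One partner is `[H]/[C-:6]=[N+:7](\C)C=O`, in which C6 bears a formal negative charge and a single hydrogen, and is drawn with a double bond to the positively charged N7; N7 also carries a methyl group and a formyl group. The other partner is ethane, `C[CH3:1]`. The product is `C[N:7](C=O)[CH2:6][CH2:1]C`, a formamide with a methyl group and a propyl group on nitrogen.

Comparing the two sides of `[H]/[C-:6]=[N+:7](\C)C=O.C[CH3:1]>>C[N:7](C=O)[CH2:6][CH2:1]C` identifies the bonds at stake. C1-H1 breaks. C6-H1 forms, and C6-C1 forms as well, so C6 is inserted between the carbon and the hydrogen of ethane. The three atoms C6, C1 and H1 make up a three-membered ring at the transition state, while N7 lies outside that ring. In the drawn structures C6-N7 drops to a single bond.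

How high is the climb for such an insertion? A convention is needed before an energy can be quoted: the level is ωB97M-V/def2-TZVP//B3LYP-D3(BJ)/def2-SVP in the gas phase and the energies are given in electronic energy, unless something else is named; a barrier is counted from the complex of the two partners. For this pair of partners the saddle point lies at a barrier of 22.1 kcal/mol in electronic energy above the complex of the two partners at ωB97M-V/def2-TZVP//B3LYP-D3(BJ)/def2-SVP in the gas phase. The two ends of the path are separated by a reaction energy of -62.8 kcal/mol in electronic energy between the minima at the two ends of the path at ωB97M-V/def2-TZVP//B3LYP-D3(BJ)/def2-SVP in the gas phase. As to where the saddle point lies along the path, this is a central transition state.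

Which of these figures was within reach from related reactions alone? That depends on what the related reactions are.

What makes these reactions one class: C6-H1 and C6-C1 form, C1-H1 breaks, and C6-N7 changes its bond order; two reactant molecules; the RGD1 data set, computed anew at B3LYP-D3(BJ)/def2-SVP. Nothing else is shared by rule. The numbers of the class are counted over 36 of the reactions of this class from the RGD1 data set that we have computed anew, each with a path of our own that joins its two ends.

Over this set the calculations yield a median barrier of the class of 29.7 kcal/mol in electronic energy above the complex of the two partners. This median is the anchor, a statement about the set and not about the present molecule. Applied to the present case, the class card's estimate of 29.8 kcal/mol for the barrier in electronic energy above the complex of the two partners at ωB97M-V/def2-TZVP//B3LYP-D3(BJ)/def2-SVP in the gas phase, made without this reaction, came out 7.7 kcal/mol too high. How reliable is a median used in this way across the set itself? The count returns a mean absolute error of 5.3 kcal/mol for the card's own estimate of the barrier in electronic energy (the median of the other members), each member left out in turn.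

What remains is the geometry of the saddle point, where the same procedure can be tested bond by bond. Across the set, the bond from C6 to the migrating hydrogen shows a 10th-percentile C6-H1 length of 1.18 Å at the transition states of the class, a median C6-H1 length of 1.22 Å and a 90th-percentile C6-H1 length of 1.24 Å. The carbon-carbon contact spans the range between a 10th-percentile C6-C1 length of 2.20 Å and a 90th-percentile C6-C1 length of 2.43 Å. The optimised structure of the present reaction has lengths of 1.22 Å for C6-H1 and 2.29 Å for C6-C1 and 1.38 Å for C1-H1 at the transition state. For the new bond to hydrogen, the class card's estimate of 1.22 Å for C6-H1 at the transition state, made without this reaction, came out exactly right. For the new carbon-carbon bond, the class card's estimate of 2.30 Å for C6-C1 at the transition state, made without this reaction, came out 0.01 Å too long. For the bond of ethane that is given up, the class card's estimate of 1.45 Å for C1-H1 at the transition state, made without this reaction, came out 0.07 Å too long.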